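Before any energy enters, what does the drawing itself settle? The reaction is `C[N+:5](C)([C@H:4](C1CC1)[CH:6]=[CH2:1])[O-:3]>>C[N:5](C)[O:3][CH2:1]/[CH:6]=[CH:4]/C1CC1`. N5 carries a formal positive charge and two methyl groups, and O3, bonded to it, carries a formal negative charge. The fourth bond of N5 goes to C4. That carbon bears a cyclopropyl ring and a vinyl group, made up of C6 and the methylene end C1. Comparing the two sides settles what has to change: C1-O3 forms and C4-N5 breaks, while C1-C6 drops to a single bond and C6-C4 rises to a double bond.

The step drawn here, read from left to right, is a [2,3]-Meisenheimer rearrangement of an allylic amine oxide.

The saddle point and the minima on both sides were optimised at B3LYP-D3(BJ)/def2-SVP, and every other level named here is a single point on those geometries. A sceptic has three questions. How high is the barrier? What number stands in its place when the level is changed and the structures are kept? And how far apart do those numbers lie?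

What follows is electronic energy at B3LYP-D3(BJ)/def2-SVP in the gas phase, with each barrier counted from the reactant at its lowest located minimum, wherever nothing else is named.

The first thing to know is the height of the barrier. The calculation finds a 9.9 kcal/mol barrier above the reactant at its lowest located minimum, in electronic energy at B3LYP-D3(BJ)/def2-SVP in the gas phase. The next single point keeps the functional of the geometry's own level and swaps its basis set. Here the saddle point stands at an 11.6 kcal/mol barrier above the reactant at its lowest located minimum, in electronic energy at B3LYP-D3(BJ)/6-31G(d)//B3LYP-D3(BJ)/def2-SVP in the gas phase. The remaining single point changes functional and basis set at once. The same saddle point now comes out with an 18.4 kcal/mol barrier above the reactant at its lowest located minimum, in electronic energy at ωB97X-D/def2-TZVP//B3LYP-D3(BJ)/def2-SVP in the gas phase.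

The other end of the path deserves the same questioning: how does the product stand against the reactant? The calculation arrives at a -17.2 kcal/mol reaction energy between the reactant and the product, each at its lowest located minimum, in electronic energy at B3LYP-D3(BJ)/def2-SVP in the gas phase. With the basis set swapped, the single points bring a -16.2 kcal/mol reaction energy between the reactant and the product, each at its lowest located minimum, in electronic energy at B3LYP-D3(BJ)/6-31G(d)//B3LYP-D3(BJ)/def2-SVP in the gas phase. The remaining level brings a -13.7 kcal/mol reaction energy between the reactant and the product, each at its lowest located minimum, in electronic energy at ωB97X-D/def2-TZVP//B3LYP-D3(BJ)/def2-SVP in the gas phase.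

That leaves the last question, asked of the barrier alone. How far does each single point stand from the level on which the structures were optimised? Set against B3LYP-D3(BJ)/def2-SVP, B3LYP-D3(BJ)/6-31G(d)//B3LYP-D3(BJ)/def2-SVP raises the barrier, counted from the reactant at its lowest located minimum, by 1.7 kcal/mol; both barriers are in electronic energy in the gas phase. And the remaining level? Set against B3LYP-D3(BJ)/def2-SVP, ωB97X-D/def2-TZVP//B3LYP-D3(BJ)/def2-SVP raises the barrier, counted from the reactant at its lowest located minimum, by 8.5 kcal/mol; both barriers are in electronic energy in the gas phase.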